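The forecaster could see the structures, the bonds that change, the level and the medium, and could see no number of the calculation. The reaction as drawn is `CC(=O)[N-:5]/[N+:1](C)=[N:6]/C.C[C:2]#[C:3]C(F)(F)F>>CC(=O)[N:5]1[N:1](C)[N:6](C)[C:2](C)=[C:3]1C(F)(F)F`. As drawn, from left to right, this step is a 1,3-dipolar cycloaddition of an azimine to an alkyne. Partner A is `C/[N:6]=[N+:1](\C)[N-:5]C(C)=O`, which bears N1, N5 and N6, and partner B is `C[C:2]#[C:3]C(F)(F)F`, which bears C2 and C3. In partner A, N1 stands in the middle of a chain of three nitrogen atoms and carries a methyl group and a formal positive charge. N5 at one end of the chain carries an acetyl group and a formal negative charge. N6 at the other end carries a methyl group and is drawn with a double bond to N1. In partner B, the triple bond C2-C3 has a methyl group on C2 and a trifluoromethyl group on C3. Two bonds form, N6-C2 and N5-C3, and they join the two ends of the nitrogen chain to the two alkyne carbons. N6-N1 drops to a single bond, and C2-C3 is drawn as a double bond in the product. The product is a five-membered ring of three nitrogen atoms and two carbon atoms, and each ring atom keeps the group it carried in its partner.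

The forecaster reasoned that N5 would remain the nucleophilic end of partner A. It reasoned that the trifluoromethyl group would draw electron density away from C3 and that the main orbital interaction would be N5 attacking C3, probably mistaking C3 for the more electrophilic carbon, which in a trifluoromethyl alkyne is usually the far one, here C2. N6 would then pair with C2, which on that premise the forecaster judged the less electrophilic carbon. The forecaster expected this supposed polarisation to spread the two forming distances apart, with N5-C3 the shorter and N6-C2 the longer. The forecaster reasoned that the carbonyl group on N5 would delocalise the negative charge and would make the climb harder. The forecaster thought that two pi bonds becoming two sigma bonds would make the step exothermic and would pull the transition state towards the start. It argued that the loss of delocalisation in the dipole should work against that pull. The forecaster inferred from this balance a definite barrier height above the complex of the two partners. The forecaster concluded that the transition state would be central.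

What does the saddle point look like? The calculation locates it with a single imaginary frequency of 281i cm-1, and the path runs in one stage. On the methyl side of the alkyne, the optimised structure has an N6-C2 distance of 2.13 Å at the transition state. The forecast of 2.40 Å for N6-C2 came out 0.27 Å too long. On the trifluoromethyl side, the structure has an N5-C3 distance of 2.19 Å. The forecast of 2.15 Å for N5-C3 came out 0.04 Å too short, which counts as a hit. Set side by side, N6-C2 at the transition state, 2.13 Å, is shorter than N5-C3, 2.19 Å. The forecast that N5-C3 would be the shorter of the two does not hold. The product end of the path has an N6-C2 distance of 1.41 Å at the product end of the path and an N5-C3 distance of 1.44 Å.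

How much of the bonding has changed at the saddle point? In what comes next, the bond orders are of Wiberg's kind, in the IAO basis and the charges are IAO charges, at B3LYP-D3(BJ)/def2-SVP. The two new contacts show an N6-C2 bond order of 0.34 at the transition state and an N5-C3 bond order of 0.29. The two bonds of the partners show an N6-N1 bond order of 1.37 and a C2-C3 bond order of 2.38. N6-C2 stands at 31% of its change in bond order, and N5-C3 stands at 29% of its change in bond order. The two contacts are compared by a synchronicity of 0.97 at the transition state, and N6-C2 and N5-C3 are about equally far along at the transition state. Turning to the motion at the saddle point, of the stretching of the two forming bonds in the imaginary mode, N6-C2 makes up 70%. Between the partners, partner A has given up 0.07 e of charge at the transition state, and partner B has taken up 0.07 e of charge at the transition state. On average the two forming bonds stand at 30% of their change in bond order at the transition state. The blind forecast that the transition state would be central does not hold: this is an early transition state.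

How high is the climb? The level is PBE0-D3(BJ)/def2-TZVP//B3LYP-D3(BJ)/def2-SVP in the gas phase and the energies are given in electronic energy, unless something else is named; a barrier is counted from the complex of the two partners. The step as a whole comes with a -53.3 kcal/mol reaction energy in electronic energy between the minima at the two ends of the path at PBE0-D3(BJ)/def2-TZVP//B3LYP-D3(BJ)/def2-SVP in the gas phase. Partner A has the HOMO of partner A at -6.4 eV at B3LYP-D3(BJ)/def2-SVP and the LUMO of partner A at -2.1 eV at B3LYP-D3(BJ)/def2-SVP. Partner B has the HOMO of partner B at -8.2 eV at B3LYP-D3(BJ)/def2-SVP and the LUMO of partner B at 0.1 eV at B3LYP-D3(BJ)/def2-SVP. Pairing these orbitals across the partners, the gap from the HOMO of partner B to the LUMO of partner A at B3LYP-D3(BJ)/def2-SVP, 6.1 eV, is smaller than the gap from the HOMO of partner A to the LUMO of partner B at B3LYP-D3(BJ)/def2-SVP, 6.5 eV. The climb divides into distortion and interaction: the 6.9 kcal/mol of electronic energy to distort partner A, the 15.9 kcal/mol of electronic energy to distort partner B and the electronic interaction energy of -15.8 kcal/mol between them add up to the barrier of 7.0 kcal/mol in electronic energy above the separated molecules at B3LYP-D3(BJ)/def2-SVP in the gas phase. Between the partners, the electronic distortion energy of partner B at B3LYP-D3(BJ)/def2-SVP in the gas phase, 15.9 kcal/mol, is larger than that of partner A, 6.9 kcal/mol. The calculation then arrives at a 20.6 kcal/mol barrier in electronic energy above the complex of the two partners at PBE0-D3(BJ)/def2-TZVP//B3LYP-D3(BJ)/def2-SVP in the gas phase. The blind forecast of 15.0 kcal/mol for the barrier in electronic energy above the complex of the two partners at PBE0-D3(BJ)/def2-TZVP//B3LYP-D3(BJ)/def2-SVP in the gas phase came out 5.6 kcal/mol too low.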